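Question: how high is the barrier of this step, and how does its value depend on the kind of energy and on the starting point of the count?

The step as drawn is `O=C[c:5]1[cH:4][cH:7]o[cH:8]1.FC(F)[CH:2]=[O:9]>>O=C[C:5]1=[CH:4][C@@H:7]2O[C@H:8]1[C@H:2](C(F)F)[O:9]2`. On the furan ring, the formyl group sits on C5, right next to the reacting carbon C8, while the ring oxygen joins C8 to the other reacting carbon, C7, and C4 stands between C5 and C7. On the partner, the difluoromethyl group sits on the carbonyl carbon C2, which carries O9. Two bonds form: C8-C2 and C7-O9. C2-O9 drops to a single bond, C5-C4 rises to a double bond, C8-C5 drops to a single bond and C4-C7 drops to a single bond.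

As drawn, from left to right, this step is a hetero-Diels-Alder reaction of a diene with a heterodienophile.

The forecaster reasoned that furan should be a reluctant diene because the step would sacrifice the stabilisation of its ring. It reasoned that the difluoromethyl group should make C2 a better electrophile, while the formyl group on C5 should weaken the furan as a donor. The forecaster judged that the two partners would be mismatched, and that the mismatch would raise the barrier. It also reasoned that the new bonds would only partly repay the lost conjugation of the ring.

For the numbers that answer this, here the level is ωB97M-V/def2-TZVP//B3LYP-D3(BJ)/def2-SVP in the gas phase, energies are told in electronic energy and a barrier is measured from the separated molecules, save where something else is named. The calculation gives a barrier of 20.5 kcal/mol in electronic energy above the separated molecules at ωB97M-V/def2-TZVP//B3LYP-D3(BJ)/def2-SVP in the gas phase. For the height of this saddle point, the blind forecast of 28.0 kcal/mol for the barrier in electronic energy above the separated molecules at ωB97M-V/def2-TZVP//B3LYP-D3(BJ)/def2-SVP in the gas phase was 7.5 kcal/mol too high.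

Now the kinds of energy, one by one. Zero-point energy brings a barrier of 22.3 kcal/mol in electronic energy with zero-point energy above the separated molecules at ωB97M-V/def2-TZVP//B3LYP-D3(BJ)/def2-SVP in the gas phase. Enthalpy then leads to a barrier of 21.4 kcal/mol in enthalpy above the separated molecules at ωB97M-V/def2-TZVP//B3LYP-D3(BJ)/def2-SVP in the gas phase. Free energy brings a barrier of 36.1 kcal/mol in free energy (harmonic, 1 atm) above the separated molecules at ωB97M-V/def2-TZVP//B3LYP-D3(BJ)/def2-SVP in the gas phase. Treating the low modes after Grimme leaves a barrier of 36.3 kcal/mol in free energy (low modes after Grimme, 1 atm) above the separated molecules at ωB97M-V/def2-TZVP//B3LYP-D3(BJ)/def2-SVP in the gas phase.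

The standard state of a free energy for dissolved species is each species at unit molar concentration. That state, with the same treatment of the low modes, leads to a barrier of 34.4 kcal/mol in free energy (low modes after Grimme, 1 M) above the separated molecules at ωB97M-V/def2-TZVP//B3LYP-D3(BJ)/def2-SVP in the gas phase.

The count can also start from the complex that the two partners form. From that zero, the bare electronic energy gives a barrier of 24.9 kcal/mol in electronic energy above the complex of the two partners at ωB97M-V/def2-TZVP//B3LYP-D3(BJ)/def2-SVP in the gas phase. The same zero, in the last kind of free energy, gives a barrier of 27.8 kcal/mol in free energy (low modes after Grimme, 1 M) above the complex of the two partners at ωB97M-V/def2-TZVP//B3LYP-D3(BJ)/def2-SVP in the gas phase.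

Last comes where the step leads. The path has a reaction energy that comes to 3.0 kcal/mol in electronic energy between the minima at the two ends of the path at ωB97M-V/def2-TZVP//B3LYP-D3(BJ)/def2-SVP in the gas phase. The geometry method shows a reaction energy that comes to 8.4 kcal/mol in electronic energy between the minima at the two ends of the path at B3LYP-D3(BJ)/def2-SVP in the gas phase. The two sides have a reaction energy that comes to -2.2 kcal/mol in electronic energy between the separate, relaxed molecules of the two sides at ωB97M-V/def2-TZVP//B3LYP-D3(BJ)/def2-SVP in the gas phase. The blind forecast of 2.0 kcal/mol for the reaction energy in electronic energy between the separate, relaxed molecules of the two sides at ωB97M-V/def2-TZVP//B3LYP-D3(BJ)/def2-SVP in the gas phase was 4.2 kcal/mol too high.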